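Which bonds change, and between which labelled atoms, in the step `CCC(=O)[C:2]1=[C:5](C)[C@@H:7]2CC[C@H:4]1[C:8]2=[O:3]>>CCC(=O)[C:2]1=[CH:4]CC[CH:7]=[C:5]1C.[C-:8]#[O+:3]`? In the reactant, the ketone carbon C8 carries O3 and stands between C4 and C7, each of which bears one hydrogen. C4 is also bonded to C2, which bears a propanoyl group, and C7 to C5, which bears a methyl group. The step drawn here, read from left to right, is a cheletropic loss of carbon monoxide from a cyclic ketone to a diene. The reactant `CCC(=O)[C:2]1=[C:5](C)[C@@H:7]2CC[C@H:4]1[C:8]2=[O:3]` is a bicyclic ketone in which C8 forms a one-atom bridge between C4 and C7. A two-methylene bridge links the same two atoms, and the double bond C2-C5 lies in the third bridge. The bonds C7-C8 and C4-C8 break. C8 leaves with O3 as `[C-:8]#[O+:3]`, where C8-O3 is drawn as a triple bond. C7-C5 rises to a double bond, C2-C4 rises to a double bond, and C5-C2 drops to a single bond. In the six-membered carbon ring of `CCC(=O)[C:2]1=[CH:4]CC[CH:7]=[C:5]1C`, the propanoyl group stands on the double bond C2-C4 and the methyl group on the double bond C7-C5.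

The level is B3LYP-D3(BJ)/def2-SVP throughout, and the kind of energy is electronic; every structure stays as optimised in the gas phase; a solvent model changes the energy alone; each barrier stands above the reactant at its lowest located minimum. From a conductor-like polarizable continuum model of acetonitrile to the SMD (solvation model based on density) continuum model of acetonitrile this step's barrier goes from 37.9 kcal/mol to 38.9 kcal/mol, a shift of +1.0 kcal/mol with the change of model. Taking the 453 counted steps of the class together, a median shift of +1.3 kcal/mol is found, and a span of +1.0 kcal/mol to +2.1 kcal/mol for eight of ten; this step is one of the counted; it lies at the lower edge of that span. Turning to a further step of this class, the barrier in the conductor-like model of acetonitrile plus 1.3 kcal/mol serves as the estimate of the one in the SMD model of acetonitrile; that estimate has a margin of 0.8 kcal/mol, the farthest that the span runs from its median; that margin is on the change of model alone; the margin of this class is larger than half of its median shift (0.8 kcal/mol against 1.3 kcal/mol): in eight of ten counted steps the barrier shifts the same way, by +1.0 kcal/mol at one end and +2.1 kcal/mol at the other. Taking this step as the case, 37.9 kcal/mol plus 1.3 kcal/mol is 39.2 kcal/mol, while the SMD model of acetonitrile gives 38.9 kcal/mol, so that 0.3 kcal/mol lies between the two, inside the margin; had nothing been added, 1.0 kcal/mol would lie between the two.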